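Let us begin with what the forecaster has in front of it: the drawn structures, the bonds that change and the question asked, and of the calculation's numbers nothing at all. We write the step on the board: `C(C)(N1[C@H](SC(=N1)NC(=O)C)c1[c:5]([Cl:6])nc2ccccc2c1)=O.n1[n-:2]ccc1>>c1[n:2](-[c:5]2c(cc3c(n2)cccc3)[C@@H]2N(N=C(NC(C)=O)S2)C(C)=O)ncc1.[Cl-:6]`. In the substrate, C5 carries Cl6 and stands next to the ring nitrogen. The neighbouring ring carbon bears a five-membered ring that holds sulfur. The pyrazolide carries its negative charge on N2 as drawn. Between the two sides, C5-N2 forms and C5-Cl6 breaks. What happens here is an attack by an anionic nucleophile on a halogen-bearing aromatic carbon.

What can one reason from the drawing alone? The forecaster reasoned that the ring nitrogen could take up negative charge, and that the fused benzene ring would spread it further. The forecaster judged C5 reasonably activated on that account. The forecaster thought pyrazolide only a moderate nucleophile and chloride a good leaving group in the gas phase. The forecaster reasoned that the bare anion would bind strongly to the amide hydrogen of the substrate. It argued that some of this binding would be lost as charge moved onto the ring, and that this would raise the barrier. The forecaster expected C5-N2 to be clearly formed at the transition state. It expected C5-Cl6 to be clearly stretched there, since chloride departure should accompany the ring's acceptance of charge.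

Now we turn to the calculation. A neural network potential named OrbMol v2 gave the energies and geometries. For the energies, gas-phase electronic energy is meant, measured from the partners' complex.

How high is the climb? The calculation arrives at a 9.3 kcal/mol barrier. The blind forecast of 18.0 kcal/mol for the barrier lies 8.7 kcal/mol over the calculated value. Beside it on the board goes a reaction energy that comes to -33.8 kcal/mol between the path's two minima, with the products together as one complex. The barrier counts from a single conformer and arrangement of the partners, and a lower one is not ruled out.

Next we draw the transition state itself. Charges and Wiberg bond orders are from GFN2-xTB. We take the new bond between the two partners. The product has a C5-N2 distance of 1.42 Å in the path's last minimum. The transition state carries C5-N2 with a bond order of 0.35 at the transition state and a C5-N2 distance of 2.04 Å at the saddle point. The forecast of 1.82 Å for C5-N2 is 0.22 Å shorter than the calculated value.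

Then we look at the carbon-chlorine bond. The reactant has C5-Cl6 measuring 1.73 Å at the start of the path. The transition state carries C5-Cl6 with a bond order of 0.90 in the transition structure and a C5-Cl6 distance of 1.79 Å in the transition state. The forecast of 2.05 Å for C5-Cl6 is 0.26 Å longer than the calculated value. The potential was built to copy ωB97M-V with def2-TZVPD. A shift fitted to DFT on similar steps lowered the energy of the saddle point by three tenths of a kcal/mol.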